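Start with what the two drawings show. `[CH:7]1=[CH:2][C@@H:6](Oc2ccccc2)[CH2:4]1` and `CC(C)(C)O[C@H:6]1[CH:2]=[CH:7][CH2:4]1` are both cyclobutenes: C6 is the ring carbon that carries an oxygen, C2 and C7 are the doubly bonded ring carbons, and C4 is the ring methylene. The oxygen on C6 bears a phenyl ring in the phenoxy member and a tert-butyl group in the tert-butoxy member. The reaction as drawn has one form in both, `c1ccc(O[C@@H:6]2[CH:2]=[CH:7][CH2:4]2)cc1>>c1ccc(O/[CH:6]=[CH:2]/[CH:7]=[CH2:4])cc1` for the one and `CC(C)(C)O[C@H:6]1[CH:2]=[CH:7][CH2:4]1>>CC(C)(C)O/[CH:6]=[CH:2]/[CH:7]=[CH2:4]` for the other. C6-C4 breaks, C6-C2 rises to a double bond, C7-C4 rises to a double bond, and C2-C7 drops to a single bond. The varied group stands on C6, an atom that loses a bond, and what differs between the members begins one atom beyond the oxygen.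

What has to be known, then? Does a change placed out there reach the barrier at all, and in which direction?

The forecaster reasoned that the opening would carry the oxygen outward on the rotating C6. It reasoned that an oxygen lone pair should donate into the breaking bond. The forecaster expected a stronger donor to open with a lower barrier. The forecaster thought the tert-butoxy oxygen would keep its lone pairs undiluted on its saturated alkyl carbon, while it reasoned that the phenyl ring would draw part of the phenoxy lone pair into itself. The forecaster concluded that the tert-butoxy member would have the lower barrier. The forecaster assumed that both oxygen groups would act in the same basic way, and it judged the gap accordingly.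

What follows is electronic energy at ωB97M-V/def2-TZVP on geometries from B3LYP-D3(BJ)/def2-SVP in the gas phase wherever nothing else is named, with each barrier counted from the reactant at its lowest located minimum. As for the ranking of the two members, the blind forecast that the tert-butoxy member would have the lower barrier holds: the barrier in electronic energy above the reactant at its lowest located minimum at ωB97M-V/def2-TZVP//B3LYP-D3(BJ)/def2-SVP in the gas phase for the phenoxy member, 30.7 kcal/mol, is higher than that for the tert-butoxy member, 26.5 kcal/mol. The blind forecast of 1.5 kcal/mol for the gap by which the tert-butoxy member would lie below the other, both barriers taken in electronic energy above the reactant at its lowest located minimum at ωB97M-V/def2-TZVP//B3LYP-D3(BJ)/def2-SVP in the gas phase, came out 2.7 kcal/mol too small. From one member to the other, the barrier in electronic energy above the reactant at its lowest located minimum at ωB97M-V/def2-TZVP//B3LYP-D3(BJ)/def2-SVP in the gas phase of the phenoxy member lies 4.2 kcal/mol above that of the tert-butoxy member.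

Where along the path does each member stand at its saddle point? The transition state is central in both members.

Next comes the breaking bond, the one that touches the varied group. Its two ends are C6 and C4, and the question to put to them is what charge each carries. By bond order is meant the Wiberg bond order in the IAO basis, by charge the IAO charge, at B3LYP-D3(BJ)/def2-SVP. The charge on C6 at the transition state of the tert-butoxy member, 0.10 e, and that at the transition state of the phenoxy member, 0.08 e, are about the same. At the other end of C6-C4, the tert-butoxy member shows C4 with a charge of -0.33 e at the transition state of the tert-butoxy member, and the phenoxy member shows C4 with a charge of -0.31 e at the transition state of the phenoxy member.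

Where does each opening finish, once both new double bonds stand? The reaction energy in electronic energy between the separate, relaxed molecules of the two sides at ωB97M-V/def2-TZVP//B3LYP-D3(BJ)/def2-SVP in the gas phase for the phenoxy member, -9.5 kcal/mol, is higher than that for the tert-butoxy member, -12.4 kcal/mol.

One check remains. Do the two members keep their order at the level used for the geometries? The barrier in electronic energy above the reactant at its lowest located minimum at B3LYP-D3(BJ)/def2-SVP in the gas phase for the tert-butoxy member, 23.4 kcal/mol, is lower than that for the phenoxy member, 27.0 kcal/mol.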